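The bonds to account for in `FC(F)(F)[C:3](=[O:4])[O:2][CH2:5][CH:1]1CCCC1>>FC(F)(F)[C:3]([OH:4])=[O:2].C1CC[C:1](=[CH2:5])C1` are H1-O4, which forms, and H1-C1 and C5-O2, which break. The step drawn here, read from left to right, is an ester pyrolysis (syn elimination of an acid from a carboxylic or carbonic ester). On the left stands one molecule, the ester `O=C(OCC1CCCC1)C(F)(F)F`, cyclopentylmethyl trifluoroacetate. On the right stand two, the acid `O=C(O)C(F)(F)F`, trifluoroacetic acid, and the alkene `C=C1CCCC1`, methylenecyclopentane.

Walk along the ester from the acid end. C3 is the carbonyl carbon, and its one carbon neighbour belongs to a trifluoromethyl group. O4 is the carbonyl oxygen, drawn with a double bond to C3. O2 is the ester oxygen, with a single bond to C3 on one side and a single bond to C5 on the other. C5 is a methylene carbon with two hydrogens of its own, and it is the one link between the ester oxygen and the ring. C1 is the ring carbon that carries C5. It bears a single hydrogen, H1, and it is a member of a saturated ring of five carbons, the other four all methylene groups. C1 therefore has three carbon neighbours.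

Now the changes. The ester splits at C5-O2: the oxygen side gives the acid, the carbon side gives the alkene. H1 moves from C1 across to O4, the carbonyl oxygen, and O2 stays on C3. Three further bonds change order in the same step. C1-C5 rises to a double bond, which runs from the ring out to the methylene end C5. O2-C3 rises to a double bond, and C3-O4 drops to a single bond. The two oxygens thus swap roles: O2 becomes the carbonyl oxygen of the acid, and O4, now carrying the former H1, becomes its hydroxyl oxygen. C1 ends with no hydrogen at all, bonded to its two ring neighbours and doubly to C5. The trifluoromethyl group stays on C3, and the four ring methylene groups stay as drawn. At the saddle point the reacting atoms form a ring of six atoms: C1, C5, O2, C3, O4 and H1.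

At B3LYP-D3(BJ)/def2-SVP in the gas phase: electronic energies, counted from the minimum at the reactant end of the path; a bond's progress is the share made of its change in Wiberg bond order between the path's two ends. The step has a barrier of 46.2 kcal/mol and a reaction energy of +8.0 kcal/mol. The saddle point has H1-O4 at 1.39 Å (bond order 0.29), H1-C1 at 1.25 Å (bond order 0.52) and C5-O2 at 2.08 Å (bond order 0.32). 50%: so far, on the mean, the three forming and breaking bonds have come at the saddle point; over 68 steps of the class, computed alike, the median is 53%, and the middle eight tenths run from 50% to 55%: this step lies at the lower edge of that span, within a point of its end. Of these steps the half with a reaction energy of +9.2 kcal/mol or under has its saddle points at a median of 52%, the other half at 54%: 2 points apart, the less uphill half the less far along, but step by step the tie is weak (a correlation of +0.36 between reaction energy and progress; under +0.50): in this class the two halves do not part clearly; this step is of the less uphill half. Over 116 classes computed alike the classes' saddle points lie at a median of 27% in the most downhill third of the classes, by their median reaction energies (-107.7 kcal/mol to -31.9 kcal/mol), of 40% in the middle third and of 51% in the third at the uphill end (-6.0 kcal/mol to +37.8 kcal/mol); this step's class, at +9.2 kcal/mol, stands in the last third; for related steps textbooks know this direction, the more downhill the earlier the saddle point, as the Hammond postulate. A next step of this step's class has 3 points to allow for around the class's median: eight of ten or more of its steps keep within that.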